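Ask yourself what the forecaster had on the desk. What could it see? The structures, the bonds that change, the level and the medium. What could it not see? Any number of the calculation. You start where it started, with the reaction as drawn: `C1CC[S:8]C1.CC[CH:7](CC)[Cl:5]>>CC[CH:7](CC)[S+:8]1CCCC1.[Cl-:5]`.

The step drawn here, read from left to right, is a bimolecular alkylation of a sulfide by an alkyl halide to a sulfonium salt.

Partner A is `C1CC[S:8]C1`, which bears S8, and partner B is `CC[CH:7]([Cl:5])CC`, which bears Cl5 and C7.

Now read the structures. Partner A is a five-membered ring that holds S8 between two ring carbons. In partner B, C7 carries Cl5 and two ethyl groups. On the right of the arrow, S8 bears a formal positive charge and Cl5 stands alone as chloride. S8-C7 forms and C7-Cl5 breaks.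

What would you reason from this alone? The forecaster pictured S8 attacking C7 from the side opposite Cl5. It reasoned that the two ethyl arms would stand in the way and raise the barrier. It thought that the large sulfur atom would tolerate the tight approach. The forecaster judged that chloride would leave with the help of the medium. The forecaster expected S8-C7 to be the longer of the two partial bonds, with sulfur as the larger atom. The forecaster concluded with one figure for the barrier and one length for each partial bond. Bond making and bond breaking should be equally advanced, and the transition state should be central.

Now the calculation. The optimised saddle point carries a single imaginary frequency of 275i cm-1. Take the breaking bond to begin with. Partner B starts out with a C7-Cl5 distance of 1.87 Å at the reactant end of the path. The saddle point then has a C7-Cl5 distance of 2.61 Å at the transition state. The forecast of 2.40 Å for C7-Cl5 came out 0.21 Å too short.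

And the sulfur side? Here you find an S8-C7 distance of 2.69 Å. The forecast of 2.48 Å for S8-C7 came out 0.21 Å too short. The path ends with an S8-C7 distance of 1.87 Å at the product end of the path. The three reacting atoms frame an angle S8-C7-Cl5 of 152° at the transition state.

How far have the bonds come? Here by bond order is meant the Wiberg bond order in the IAO basis, by charge the IAO charge, at B3LYP-D3(BJ)/ma-def2-SVP (with p functions on hydrogen). The saddle point has S8-C7 with a bond order of 0.29 at the transition state and C7-Cl5 with a bond order of 0.29. S8-C7 stands at 31% of its change in bond order, and C7-Cl5 stands at 68% of its change in bond order. By this measure, the forecast that bond making and bond breaking would be equally advanced does not hold: breaking is ahead. On average the two forming and breaking bonds stand at 50% of their change in bond order.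

What of the look of the saddle point as a whole? The blind forecast that the transition state would be central holds: this is a central transition state. C7-Cl5 is further along than S8-C7 at the transition state, and along the path the bonds change in one stage.

What about the charges? Compare Cl5 with a charge of -0.22 e at the reactant end of the path with Cl5 with a charge of -0.76 e at the transition state. On partner A, compare S8 with a charge of -0.03 e at the reactant end of the path with S8 with a charge of 0.13 e at the transition state.

That brings you to the energies. A word on how they are counted: barriers are counted from the complex of the two partners; unless something else is named they are given in electronic energy, in a conductor-like polarizable continuum model of acetonitrile, at ωB97M-V/def2-TZVP//B3LYP-D3(BJ)/ma-def2-SVP (with p functions on hydrogen); the geometries were optimised in that medium too.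

What does it cost to bring each partner into shape? Here the 0.1 kcal/mol of electronic energy to distort partner A, the 23.1 kcal/mol of electronic energy to distort partner B and the electronic interaction energy of -11.7 kcal/mol between them add up to the barrier of 11.5 kcal/mol in electronic energy above the separated molecules at B3LYP-D3(BJ)/ma-def2-SVP (with p functions on hydrogen) in a conductor-like polarizable continuum model of acetonitrile.

The step from end to end comes to a reaction energy of -0.8 kcal/mol in electronic energy between the minima at the two ends of the path at ωB97M-V/def2-TZVP//B3LYP-D3(BJ)/ma-def2-SVP (with p functions on hydrogen) in a conductor-like polarizable continuum model of acetonitrile.

And the barrier itself? The calculation arrives at a barrier of 25.1 kcal/mol in electronic energy above the complex of the two partners at ωB97M-V/def2-TZVP//B3LYP-D3(BJ)/ma-def2-SVP (with p functions on hydrogen) in a conductor-like polarizable continuum model of acetonitrile. The blind forecast of 26.0 kcal/mol for the barrier in electronic energy above the complex of the two partners at ωB97M-V/def2-TZVP//B3LYP-D3(BJ)/ma-def2-SVP (with p functions on hydrogen) in a conductor-like polarizable continuum model of acetonitrile came out 0.9 kcal/mol too high, which counts as a hit.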